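Start at the reactant end of the path, before any bond has started to change. The step as a whole is `C[C:6]#[N+:7][N-:9]/[C:4](C)=[N:8]/c1ccccc1F>>C[c:6]1[n:7][n:9][c:4](C)[n:8]1-c1ccccc1F`. As drawn, from left to right, this step is a ring closure of an N-imidoyl nitrile imine to a 4H-1,2,4-triazole.

What is the reactant? It is `C[C:6]#[N+:7][N-:9]/[C:4](C)=[N:8]/c1ccccc1F`, an open chain of five atoms in the order C6, N7, N9, C4, N8. C6 is triply bonded to N7. N7 carries a formal positive charge, and N9, bonded to it, carries a formal negative charge. N9 is singly bonded to C4, and C4 is doubly bonded to N8. The two formal charges thus stand side by side in the nitrile imine part of the molecule, and C4 with N8 forms the imidoyl part, attached to that nitrile imine at N9.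

What do the reacting atoms bear? C6, at one end of the chain, carries a methyl group. C4 carries a second methyl group. N8, at the other end of the chain, carries a phenyl ring, and this ring has a fluorine atom on the carbon next to the one bonded to N8. N7 and N9 carry no group at all.

What is the product? It is `C[c:6]1[n:7][n:9][c:4](C)[n:8]1-c1ccccc1F`, a neutral molecule with a five-membered ring made of C6, N7, N9, C4 and N8. The two methyl groups are still on C6 and C4, and the fluorinated phenyl ring is still on N8. The drawing of the product carries no formal charges.

Which bonds change on the way? C6-N8 forms: this new bond joins the two ends of the chain and closes the ring. It is the one bond that forms. Nothing in the chain breaks, and the five atoms stay linked in their original order. In a drawing of the ring with localised bonds, C6-N7 drops to a double bond, N9-C4 rises to a double bond, and C4-N8 drops to a single bond. N8 ends up bonded to three atoms: C6, C4 and the ring carbon of its phenyl group.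

How far along the path does the saddle point lie, and where does that place this step among its like?

At B3LYP-D3(BJ)/def2-SVP in the gas phase: electronic energies, counted from the minimum at the reactant end of the path; a bond's progress is the share made of its change in Wiberg bond order between the path's two ends. This step's barrier is 3.3 kcal/mol and its reaction energy -51.9 kcal/mol. The saddle point has C6-N8 at 2.50 Å (bond order 0.15). The 39 steps of its class, computed alike, have a median of 11% for how far the forming bond has come at the saddle point, and eight of ten lie between 10% and 12%; here it is 9%: this step lies at the lower edge of that span, within a point of its end. Of these steps the half with a reaction energy of -50.8 kcal/mol or under has its saddle points at a median of 11%, the other half at 11%: within a point of each other: in this class the two halves do not part; this step is of the more downhill half. Its class beside two others computed alike, in the order of their median reaction energies; each gives that median and the median of how far the bonds have come at the saddle points: this step's own class, 39 steps: -50.8 kcal/mol, 11%; 246 steps of the kind a retro-Diels-Alder loss of carbon dioxide from the bicyclic adduct of a 2-pyrone and an alkene: -9.5 kcal/mol, 54%; 110 steps of the kind a Chugaev elimination: +5.0 kcal/mol, 46%. Eight of ten or more of the steps of this step's class keep within one point of its median; allow for as much on a next step of the class.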